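`CCS/[CH:5]=[CH:6]/[CH:1]=[CH2:9].O=C[CH:3]=[CH2:4]`

I start with the ring. Six atoms take part: C9, C1, C6, C5 of the diene `[CH2:9]=[CH:1]/[CH:6]=[CH:5]/SCC`, and C3, C4 of `[CH2:4]=[CH:3]C=O`. I trace them round. C9-C4 forms. C5-C3 forms. That closes the ring. Inside the diene, C9-C1 drops to a single bond and C6-C5 drops to a single bond. C1-C6 rises to a double bond. In the other partner, C4-C3 drops to a single bond. C5 carries the ethylthio group, C3 carries the aldehyde group, and both are stereocentres in `CCS[C@@H]1C=CCC[C@@H]1C=O`. The shape at the saddle point is endo, with the diene s-cis.

Now my questions. How high is the barrier? Which kind of energy do I mean? From where do I count?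

I fix a convention before any value: the level is ωB97M-V/def2-TZVP//B3LYP-D3(BJ)/def2-SVP in the gas phase and the energies are given in electronic energy, unless something else is named; a barrier is counted from the separated molecules. With that settled, the calculation finds a 13.9 kcal/mol barrier in electronic energy above the separated molecules at ωB97M-V/def2-TZVP//B3LYP-D3(BJ)/def2-SVP in the gas phase.

Next I walk through the kinds of energy, one at a time. With vibrations at their lowest level included I get a 16.6 kcal/mol barrier in electronic energy with zero-point energy above the separated molecules at ωB97M-V/def2-TZVP//B3LYP-D3(BJ)/def2-SVP in the gas phase. The thermal step comes next and yields a 15.4 kcal/mol barrier in enthalpy above the separated molecules at ωB97M-V/def2-TZVP//B3LYP-D3(BJ)/def2-SVP in the gas phase. Then the free energy, which is a 30.8 kcal/mol barrier in free energy (harmonic, 1 atm) above the separated molecules at ωB97M-V/def2-TZVP//B3LYP-D3(BJ)/def2-SVP in the gas phase. As a check on the size of that step, going from electronic energy to free energy (harmonic, 1 atm) at B3LYP-D3(BJ)/def2-SVP in the gas phase raises the barrier, counted from the separated molecules, by 16.8 kcal/mol. What does another treatment of the low modes do? It leaves me with a 30.8 kcal/mol barrier in free energy (low modes after Grimme, 1 atm) above the separated molecules at ωB97M-V/def2-TZVP//B3LYP-D3(BJ)/def2-SVP in the gas phase.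

One thing remains in this line, the standard state. The standard state of a free energy for dissolved species is a concentration of one mole per litre for every species, in place of a gas at one atmosphere. Changing to it, I arrive at a 28.9 kcal/mol barrier in free energy (low modes after Grimme, 1 M) above the separated molecules at ωB97M-V/def2-TZVP//B3LYP-D3(BJ)/def2-SVP in the gas phase.

Now the starting point. Two partners can meet and form a complex ahead of the saddle point. That complex is a zero of its own. Counting from it, the computed value is a 14.6 kcal/mol barrier in electronic energy above the complex of the two partners at ωB97M-V/def2-TZVP//B3LYP-D3(BJ)/def2-SVP in the gas phase. In free energy the same zero gives a 17.8 kcal/mol barrier in free energy (low modes after Grimme, 1 M) above the complex of the two partners at ωB97M-V/def2-TZVP//B3LYP-D3(BJ)/def2-SVP in the gas phase. How far apart do the two zeros lie at the level of the geometry? There, counted from the complex of the two partners the barrier in electronic energy at B3LYP-D3(BJ)/def2-SVP in the gas phase is 4.1 kcal/mol higher than counted from the separated molecules. The depth of the complex is no sharp number here: in a double-zeta basis close partners borrow each other's basis functions, and that lowers both the complex and the transition state by a few kcal/mol against the separated molecules.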